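Notes to self on the rearrangement of `c1ccc(O[C@H:4]([CH2:8][CH:1]=[CH2:6])[CH:5]=[CH2:9])cc1` to `c1ccc(O/[CH:4]=[CH:5]/[CH2:9][CH2:6][CH:1]=[CH2:8])cc1`.

Start with what sits where. C4 is the carbon that carries the phenoxy oxygen, and it also carries two carbon arms. One arm is a vinyl group, C5 with its terminal methylene C9. The other is an allyl group: the methylene C8, then C1, then the terminal methylene C6. The chain C9, C5, C4, C8, C1, C6 is thus a hexadiene with both double bonds at its ends, and the phenoxy group stands on one of the two saturated carbons in the middle. The phenyl ring is joined only through oxygen and none of its atoms reacts.

Now the bond changes, read off the two drawings. C6-C9 forms between the two terminal methylene carbons. C8-C4 breaks in the middle of the chain. C1-C8 rises to a double bond, and so does C4-C5. C6-C1 drops to a single bond, and so does C5-C9. In the product the oxygen therefore stands on an alkene carbon, C4, and the other end of the chain keeps a terminal alkene, now made of C1 and C8.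

At the saddle point the reacting atoms form a ring of six atoms, and its shape is a chair. The geometries of the saddle point and of the minima on both sides come from B3LYP-D3(BJ)/def2-SVP; the remaining levels are single points on them.

Open questions for these notes. How high is the barrier at the level of the geometries? What number does each of the single-point levels give? How many kcal/mol lie between each of them and the starting level?

Convention before any number: energies are given in electronic energy at B3LYP-D3(BJ)/def2-SVP in the gas phase, unless something else is named, and a barrier is counted from the reactant at its lowest located minimum.

For the climb to the chair saddle point, the barrier in electronic energy above the reactant at its lowest located minimum in the gas phase, always with the saddle point and the minima on both sides as optimised at B3LYP-D3(BJ)/def2-SVP, comes to 31.8 kcal/mol at B3LYP-D3(BJ)/def2-SVP, 36.6 kcal/mol at M06-2X/6-311+G(d,p), 36.5 kcal/mol at M06-2X/def2-TZVP and 39.0 kcal/mol at ωB97M-V/def2-TZVP.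

The reaction energies get their own paragraph. The geometry's own level yields a -2.4 kcal/mol reaction energy in electronic energy between the separate, relaxed molecules of the two sides at B3LYP-D3(BJ)/def2-SVP in the gas phase. Next in the series stands a -1.1 kcal/mol reaction energy in electronic energy between the separate, relaxed molecules of the two sides at M06-2X/6-311+G(d,p)//B3LYP-D3(BJ)/def2-SVP in the gas phase. Then comes a -1.5 kcal/mol reaction energy in electronic energy between the separate, relaxed molecules of the two sides at M06-2X/def2-TZVP//B3LYP-D3(BJ)/def2-SVP in the gas phase. The remaining entry is a -1.2 kcal/mol reaction energy in electronic energy between the separate, relaxed molecules of the two sides at ωB97M-V/def2-TZVP//B3LYP-D3(BJ)/def2-SVP in the gas phase.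

Now the shifts, same order of levels. Going from B3LYP-D3(BJ)/def2-SVP to M06-2X/6-311+G(d,p)//B3LYP-D3(BJ)/def2-SVP, in electronic energy in the gas phase, raises the barrier, counted from the reactant at its lowest located minimum, by 4.7 kcal/mol. Going from B3LYP-D3(BJ)/def2-SVP to M06-2X/def2-TZVP//B3LYP-D3(BJ)/def2-SVP, in electronic energy in the gas phase, raises the barrier, counted from the reactant at its lowest located minimum, by 4.7 kcal/mol. Going from B3LYP-D3(BJ)/def2-SVP to ωB97M-V/def2-TZVP//B3LYP-D3(BJ)/def2-SVP, in electronic energy in the gas phase, raises the barrier, counted from the reactant at its lowest located minimum, by 7.2 kcal/mol.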